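Which bonds have to be made and broken in `C[C:7](=[O:8])[N-:6][N+:3]#[C:1]c1ccc(OC(F)(F)F)cc1>>C[c:7]1[o:8][c:1](-c2ccc(OC(F)(F)F)cc2)[n:3][n:6]1`, and what stands at the reacting atoms on each side?

As drawn, from left to right, this step is a ring closure of an N-acyl nitrile imine to a 1,3,4-oxadiazole.

One new bond has to be made, C1-O8, and no bond has to be broken outright. The remaining changes are changes of bond order, read here from the Kekulé form of the product ring. C1-N3, drawn triple in the reactant, drops to a double bond. C7-O8, drawn double in the reactant, drops to a single bond. N6-C7, drawn single in the reactant, rises to a double bond.

The reactant is an open chain whose labelled atoms run O8, C7, N6, N3, C1. It is neutral overall and carries two formal charges, positive on N3 and negative on N6. O8 is a carbonyl oxygen with C7 as its one neighbour. C7 also bears a methyl group, which makes the unit an acetyl group on N6. At the far end of the chain, C1 has two neighbours, N3 and a benzene ring, and that ring carries a trifluoromethoxy group para to C1.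

The product is an isomer of the reactant, a five-membered ring with no formal charges. Its ring atoms run O8, C1, N3, N6 and back through C7 to O8. O8 now has two neighbours, C1 and C7, and C1 has three, O8, N3 and the benzene ring.

Electronic energies in the gas phase are used throughout; a reaction energy is the difference between the reactant and the product, each at its lowest located minimum; the geometries come from B3LYP-D3(BJ)/def2-SVP and stay the same at both levels.

The reaction energy of this step is -39.2 kcal/mol at M06-2X/def2-TZVP, -42.7 kcal/mol at ωB97M-V/def2-TZVP; that is a shift of -3.5 kcal/mol.

For this class (134 counted steps), the median shift is -3.3 kcal/mol, with eight of ten between -3.6 kcal/mol and -3.1 kcal/mol; this step is among those counted and lies inside that span.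

On a further step of the class, the reaction energy at ωB97M-V/def2-TZVP is estimated as the one at M06-2X/def2-TZVP less 3.3 kcal/mol, allowing 0.3 kcal/mol, that span's farthest reach from its median; the margin is on the shift between the two levels alone, not on how accurate either level is.

This step by the rule: -39.2 kcal/mol less 3.3 kcal/mol comes to -42.5 kcal/mol; the calculation at ωB97M-V/def2-TZVP has -42.7 kcal/mol; 0.2 kcal/mol apart, inside the margin.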